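Notes to self, the step as drawn: `CC(C)(C)[C:8](=[CH2:9])[CH2:1][N+:5](C)(C)[O-:6]>>CC(C)(C)[C:8]([CH2:9][O:6][N:5](C)C)=[CH2:1]`.

The step drawn here, read from left to right, is a [2,3]-Meisenheimer rearrangement of an allylic amine oxide.

Start at the nitrogen. N5 carries two methyl groups and O6, and it bears the formal positive charge, while O6 bears the formal negative charge. The fourth substituent on N5 is C1, a methylene carbon joined to C8. C8 carries a tert-butyl group and is joined by a double bond to C9, a terminal methylene carbon. The reacting atoms therefore run O6, N5, C1, C8, C9 as one chain.

Two drawn bonds change outright. C9-O6 forms, at the terminal methylene carbon of the reactant. C1-N5 breaks. The double bond also changes place in the drawing: C8-C1 rises to a double bond and C9-C8 drops to a single bond. The product carries no formal charges. In it, O6 links the methylene carbon C9 to N5, and C1 is the terminal methylene carbon of the double bond at C8.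

Each barrier stands above the reactant at its lowest located minimum; the structures are the gas-phase ones throughout, and a solvent model is laid on them in single-point calculations; all barriers rest on electronic energies from B3LYP-D3(BJ)/def2-SVP.

This step's barrier is 14.3 kcal/mol in the gas phase and 16.3 kcal/mol in a conductor-like polarizable continuum model of toluene; the shift with the change of medium is +2.0 kcal/mol.

Looking at all 45 counted steps of this class, the barrier shifts by a median of +2.4 kcal/mol, in eight of ten steps by +1.0 kcal/mol to +3.2 kcal/mol; this step is one of the counted; it lies within that span.

For a further step that belongs to this class, the barrier in the conductor-like model of toluene is estimated as the one in the gas phase plus 2.4 kcal/mol; the margin on that is 1.4 kcal/mol (so far does the span reach from its median); no error of a continuum model is in that margin, only the spread of the shift; more than half of the median shift is margin here (1.4 kcal/mol of 2.4 kcal/mol): the direction carries to a further step, the size much less so.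

Carried out on this step, the rule gives 14.3 kcal/mol plus 2.4 kcal/mol, that is 16.7 kcal/mol; the barrier computed in the conductor-like model of toluene is 16.3 kcal/mol; the two lie 0.4 kcal/mol apart, inside the margin; the barrier in the gas phase, left as it is, lies 2.0 kcal/mol from the value computed in the conductor-like model of toluene. On the same geometries the more reliable ωB97M-V/def2-TZVP gives this step a gas-phase barrier of 23.9 kcal/mol.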